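The trifluoroacetyl member: `O=C(C(F)(F)F)[C:9]1=[C:10](c2ccccc2)[O:3][C:5](=[O:6])[C:4]1=[O:2]>>[O+:6]#[C-:5].O=C(C(F)(F)F)[C:9]([C:10](c1ccccc1)=[O:3])=[C:4]=[O:2]`

The cyclobutyl member: `c1ccc([C:10]2=[C:9](C3CCC3)[C:4](=[O:2])[C:5](=[O:6])[O:3]2)cc1>>[O+:6]#[C-:5].c1ccc([C:10](=[O:3])[C:9](C2CCC2)=[C:4]=[O:2])cc1`

One class holds both reactions shown: taken from left to right as drawn, either one is a loss of carbon monoxide from a furan-2,3-dione to an alpha-oxoketene.

What both members share is the frame. On the left-hand side of each stands a single molecule with a five-membered ring. Its ring runs O3, C5, C4, C9, C10 and back to O3; C5 carries O6, C4 carries O2, C10 carries a phenyl group, and C9 and C10 are joined by a double bond. The right-hand side of each holds two molecules. One is carbon monoxide, made of C5 and O6. The other is the open-chain ketene: O2 on C4, C4 on C9, C9 on C10, and C10 carrying O3 and the phenyl group.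

Two bonds are gone in both members: O3-C5 breaks and C5-C4 breaks. No pair of atoms is joined on the right that was unjoined on the left. The right-hand side has different bond orders instead: C4-C9 rises to a double bond, O3-C10 rises to a double bond, C9-C10 drops to a single bond, and C5-O6 is drawn as a triple bond.

The one changed group sits on C9: trifluoroacetyl in the trifluoroacetyl member, joined through its carbonyl carbon, and cyclobutyl in the cyclobutyl member, joined through a ring carbon. So it sits directly on an atom whose bonds change, next to C4, which loses C5. On the left-hand side C9 is a ring atom; on the right-hand side C9 is the chain atom between C4 and C10.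

Lower means more negative or less positive, and a lower member is named only where the two differ by more than 1.0 kcal/mol; neither the kind of energy nor the medium changes: each number is an electronic reaction energy in the gas phase; a reaction energy is, for both members, the difference between the separate, relaxed molecules of the two sides, left-hand side subtracted from right-hand side; reactants and products keep the structures optimised at B3LYP-D3(BJ)/def2-SVP, at whichever level their energy is computed.

Taken at B3LYP-D3(BJ)/def2-SVP, the reaction energy is 21.0 kcal/mol in the trifluoroacetyl member's case and 24.0 kcal/mol in the cyclobutyl member's: the trifluoroacetyl member is lower in reaction energy by 3.0 kcal/mol.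

At B3LYP-D3(BJ)/def2-TZVP, 13.0 kcal/mol is computed as the reaction energy of the trifluoroacetyl member, 16.6 kcal/mol as that of the cyclobutyl member, so that the trifluoroacetyl member lies 3.6 kcal/mol lower.

The difference, the cyclobutyl member's reaction energy less the trifluoroacetyl member's, is what a formal exchange would cost or give: the cyclobutyl member's reaction forwards together with the trifluoroacetyl member's backwards.

From B3LYP-D3(BJ)/def2-SVP to B3LYP-D3(BJ)/def2-TZVP, -8.0 kcal/mol is the shift of the trifluoroacetyl member's reaction energy and -7.4 kcal/mol that of the cyclobutyl member's; the difference reads +3.0 kcal/mol at B3LYP-D3(BJ)/def2-SVP and +3.6 kcal/mol at B3LYP-D3(BJ)/def2-TZVP and so changes by 0.6 kcal/mol.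

From 238 reactions of this class 345 pairs were formed and counted: this change of level shifts a reaction energy by 6.5 kcal/mol and the difference within a pair by 0.3 kcal/mol, median sizes; in eight pairs out of ten the difference changes by at most 0.7 kcal/mol; a lower member is named at B3LYP-D3(BJ)/def2-SVP in 200 pairs; at B3LYP-D3(BJ)/def2-TZVP that member stays lower in 190, gives way in none, and the call is too close in 10; this pair is part of that count.

In the case of one more pair from this class, take the difference as it stands at B3LYP-D3(BJ)/def2-SVP and use that value at B3LYP-D3(BJ)/def2-TZVP: eight pairs out of ten stay within 0.7 kcal/mol; in 190 of the 200 ranked pairs the lower member stays the same; for a single reaction energy the median shift is 6.5 kcal/mol, two times the difference's 0.3 kcal/mol or more; whether either level is right in itself, these counts do not say.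

For this pair the rule is off by 0.6 kcal/mol, a miss within the 0.7 kcal/mol that covers eight pairs in ten; at B3LYP-D3(BJ)/def2-SVP as at B3LYP-D3(BJ)/def2-TZVP, the lower reaction energy belongs to the trifluoroacetyl member.

How often such an estimate holds was counted on some computed cases of the class; for further cases it may hold less often.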